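`COCO[C:7](=[O:9])[N:6](C)[SiH3:1]`

The carbonyl carbon C7 of the starting molecule has three neighbours: the carbonyl oxygen O9, the oxygen of a methoxymethoxy group, and the nitrogen N6. N6 in turn bears a methyl group and a silyl group, whose silicon is Si1. The reaction as drawn is `COCO[C:7](=[O:9])[N:6](C)[SiH3:1]>>COCO/[C:7]([O:9][SiH3:1])=[N:6]\C`. As drawn, from left to right, this step is a 1,3-shift of a silyl group from nitrogen to oxygen. Read against each other, the two sides place Si1 on N6 at the left and on O9 at the right, while the methyl group remains on N6 and the methoxymethoxy group remains on C7. N6 and O9 are bonded to C7 on both sides of the arrow. So Si1-O9 forms and Si1-N6 breaks. N6-C7 rises to a double bond, and C7-O9 drops to a single bond.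

The geometry of the saddle point was found at B3LYP-D3(BJ)/def2-SVP, and the minima on both sides were optimised at that level too. Every other level here is a single point on those geometries. What does a change of level do to the barrier of this one step? How high is the saddle point at each level? Energies are given in electronic energy at B3LYP-D3(BJ)/def2-SVP in the gas phase, unless something else is named, and a barrier is counted from the minimum at the reactant end of the path.

One replacement touches the basis set alone, and in electronic energy in the gas phase, the change from B3LYP-D3(BJ)/def2-SVP to B3LYP-D3(BJ)/def2-TZVP//B3LYP-D3(BJ)/def2-SVP moves the barrier, counted from the minimum at the reactant end of the path, by 0.7 kcal/mol, which counts as about the same. Another replaces functional and basis set at once, and in electronic energy in the gas phase, the change from B3LYP-D3(BJ)/def2-SVP to M06-2X/def2-TZVP//B3LYP-D3(BJ)/def2-SVP moves the barrier, counted from the minimum at the reactant end of the path, by 0.9 kcal/mol, which counts as about the same. A further replacement touches the functional alone, and in electronic energy in the gas phase, the change from B3LYP-D3(BJ)/def2-SVP to ωB97X-D/def2-SVP//B3LYP-D3(BJ)/def2-SVP moves the barrier, counted from the minimum at the reactant end of the path, by 0.1 kcal/mol, which counts as about the same.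

With these shifts stated, the barriers themselves come next, in the same order of levels. On the geometries optimised at B3LYP-D3(BJ)/def2-SVP, the saddle point's and those of the minima on both sides, the barrier in electronic energy above the minimum at the reactant end of the path in the gas phase comes to 19.6 kcal/mol at B3LYP-D3(BJ)/def2-SVP, 19.0 kcal/mol at B3LYP-D3(BJ)/def2-TZVP, 18.8 kcal/mol at M06-2X/def2-TZVP, 19.6 kcal/mol at ωB97X-D/def2-SVP and 18.6 kcal/mol at ωB97X-D/def2-TZVP.

Now the other end of the path, where Si1 stands on O9. How far apart do the two minima lie at each level? For the step from `COCOC(=O)N(C)[SiH3]` to `C/N=C(/O[SiH3])OCOC`, the calculation yields a 13.2 kcal/mol reaction energy in electronic energy between the minima at the two ends of the path at B3LYP-D3(BJ)/def2-SVP in the gas phase. Replacing the basis set alone gives an 11.7 kcal/mol reaction energy in electronic energy between the minima at the two ends of the path at B3LYP-D3(BJ)/def2-TZVP//B3LYP-D3(BJ)/def2-SVP in the gas phase. Replacing functional and basis set at once gives a 10.9 kcal/mol reaction energy in electronic energy between the minima at the two ends of the path at M06-2X/def2-TZVP//B3LYP-D3(BJ)/def2-SVP in the gas phase. Replacing the functional alone gives a 14.7 kcal/mol reaction energy in electronic energy between the minima at the two ends of the path at ωB97X-D/def2-SVP//B3LYP-D3(BJ)/def2-SVP in the gas phase. The remaining level of the series brings a 12.9 kcal/mol reaction energy in electronic energy between the minima at the two ends of the path at ωB97X-D/def2-TZVP//B3LYP-D3(BJ)/def2-SVP in the gas phase.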